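`[CH2:4]=[N+:9]=[N-:5].C[C:2]([N+](=O)[O-])=[CH2:3]`

Both reactions start from the same molecule, `[CH2:4]=[N+:9]=[N-:5]`, and in both its carbon C4 and its terminal nitrogen N5 add across the double bond C2-C3 of a partner with a methyl group on C2. Two bonds form, C4-C2 and N5-C3, and C2-C3 and C4-N9 each drop to a single bond. Each product is a five-membered ring, `C[C:2]1([N+](=O)[O-])[CH2:4][N:9]=[N:5][CH2:3]1` on the one side and `CS[C:2]1(C)[CH2:4][N:9]=[N:5][CH2:3]1` on the other. One group differs: the nitro member, `[CH2:3]=[C:2](C)[N+](=O)[O-]`, bears a nitro group on C2, and the methylthio member, `[CH2:3]=[C:2](C)SC`, bears a methylthio group on that same carbon. The change therefore sits directly on a reacting atom, one that gains a new bond. How high is the barrier with each group? And what happens at each new bond, at C4-C2 on the substituted carbon and at N5-C3 on the methylene end?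

The level is ωB97M-V/def2-TZVP//B3LYP-D3(BJ)/def2-SVP in the gas phase and the energies are given in electronic energy, unless something else is named; a barrier is counted from the separated molecules. In the calculation, going from the nitro member to the methylthio member raises the barrier in electronic energy above the separated molecules at ωB97M-V/def2-TZVP//B3LYP-D3(BJ)/def2-SVP in the gas phase by 4.9 kcal/mol, from 13.1 kcal/mol to 18.0 kcal/mol.

The two saddle points come next, and the bond orders are of Wiberg's kind, in the IAO basis, at B3LYP-D3(BJ)/def2-SVP. The optimised structures have C4-C2 at 2.25 Å and N5-C3 at 2.17 Å at the transition state of the nitro member, and C4-C2 at 2.23 Å and N5-C3 at 2.25 Å at the transition state of the methylthio member. How do the two members compare at the bond to C2, and in how far each new bond has come? The two members are about the same in the C4-C2 distance, the share of its change in bond order that C4-C2 has made and the share of its change in bond order that N5-C3 has made, all at the transition state. Which of the two new bonds has come further within each member? N5-C3 and C4-C2 are about equally far along at the transition state of the nitro member, and C4-C2 and N5-C3 are about equally far along at the transition state of the methylthio member. Along the path, the transition state is early in both members.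

Where does each step end? For the finished rings, the reaction energy in electronic energy between the separate, relaxed molecules of the two sides at ωB97M-V/def2-TZVP//B3LYP-D3(BJ)/def2-SVP in the gas phase for the methylthio member, -36.4 kcal/mol, is higher than that for the nitro member, -38.3 kcal/mol. A second set of barriers comes from the method used for the geometries: the barrier in electronic energy above the separated molecules at B3LYP-D3(BJ)/def2-SVP in the gas phase for the methylthio member, 14.4 kcal/mol, is higher than that for the nitro member, 9.6 kcal/mol.

That leaves the bond on the methylene end. What does the calculation find there? N5-C3 at the transition state of the nitro member, 2.17 Å, is shorter than that bond at the transition state of the methylthio member, 2.25 Å. Does this distance go with the barrier in this pair?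

In this pair the lower barrier in electronic energy above the separated molecules at ωB97M-V/def2-TZVP//B3LYP-D3(BJ)/def2-SVP in the gas phase goes with the shorter N5-C3 distance at the transition state.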